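`C/[N+:1]([O-:5])=[CH:3]/c1ccc(F)cc1.CC(=O)[C:9]#[CH:4]`

Look at the ring of five reacting atoms: C3, N1 and O5 come from `C/[N+:1]([O-:5])=[CH:3]/c1ccc(F)cc1`, C4 and C9 from `CC(=O)[C:9]#[CH:4]`. Follow the drawing with me. C3-C4 forms and O5-C9 forms, and these two new bonds close the ring of the product `CC(=O)[C:9]1=[CH:4][C@@H:3](c2ccc(F)cc2)[N:1](C)[O:5]1`. In the same step C3-N1 drops to a single bond, and the alkyne bond C4-C9 is drawn as a double bond in the product. The acetyl group stays on C9, the fluorophenyl group on C3, the methyl group on N1.

Now you ask: how high is the barrier? A second question comes with it: which barrier do you mean? One saddle point can be quoted in several ways, so we settle a convention. For today, unless something else is named, an energy here is an electronic energy at ωB97M-V/def2-TZVP on geometries from B3LYP-D3(BJ)/def2-SVP in the gas phase, and a barrier is counted from the separated molecules.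

With that convention the saddle point stands at a barrier of 11.4 kcal/mol in electronic energy above the separated molecules at ωB97M-V/def2-TZVP//B3LYP-D3(BJ)/def2-SVP in the gas phase.

What does the zero-point energy do? Here going from electronic energy to electronic energy with zero-point energy at B3LYP-D3(BJ)/def2-SVP in the gas phase moves the barrier, counted from the separated molecules, by 0.8 kcal/mol, which counts as about the same. And the enthalpy? You find that going from electronic energy to enthalpy at B3LYP-D3(BJ)/def2-SVP in the gas phase moves the barrier, counted from the separated molecules, by 0.5 kcal/mol, which counts as about the same.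

Next comes the free energy, and there going from electronic energy to free energy (harmonic, 1 atm) at B3LYP-D3(BJ)/def2-SVP in the gas phase raises the barrier, counted from the separated molecules, by 13.2 kcal/mol. How are the low modes handled? With the other treatment, going from electronic energy to free energy (low modes after Grimme, 1 atm) at B3LYP-D3(BJ)/def2-SVP in the gas phase raises the barrier, counted from the separated molecules, by 14.4 kcal/mol.

Leave the kind of energy for a moment and turn to the level of theory. What do other levels make of the same geometries? Side by side, keeping the structures of the saddle point and of the minima on both sides as B3LYP-D3(BJ)/def2-SVP gave them, the barrier in electronic energy above the separated molecules in the gas phase is 6.5 kcal/mol at B3LYP-D3(BJ)/def2-SVP, 13.4 kcal/mol at M06-2X/def2-TZVP, 8.7 kcal/mol at ωB97X-D/def2-SVP and 11.4 kcal/mol at ωB97M-V/def2-TZVP. Against the geometry's own level, in electronic energy in the gas phase, the change from B3LYP-D3(BJ)/def2-SVP to ωB97X-D/def2-SVP//B3LYP-D3(BJ)/def2-SVP raises the barrier, counted from the separated molecules, by 2.1 kcal/mol. Likewise, in electronic energy in the gas phase, the change from B3LYP-D3(BJ)/def2-SVP to M06-2X/def2-TZVP//B3LYP-D3(BJ)/def2-SVP raises the barrier, counted from the separated molecules, by 6.9 kcal/mol.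

One choice remains, the standard state. For a dissolved species the free energy is referred to a concentration of one mole per litre and not to the pressure of an ideal gas at one atmosphere. Quoted for that state, the cycloaddition has a barrier of 22.8 kcal/mol in free energy (harmonic, 1 M) above the separated molecules at ωB97M-V/def2-TZVP//B3LYP-D3(BJ)/def2-SVP in the gas phase.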